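In `[H]/[N:6]=[CH:9]\O.O=[CH2:1]>>O=[CH:1][NH:6][CH2:9]O`, C9-H1 and N6-C1 have to be made and C1-H1 has to be broken. The steps of one class all share one pattern of changing bonds between the same elements; in this step a carbon-hydrogen bond forms, a carbon-nitrogen bond forms, a carbon-hydrogen bond breaks and a carbon-nitrogen double bond becomes a single bond; the members are steps that start from two molecules, taken from a public data set and computed anew. For the class it counts which bonds change and which of them share an atom, nothing else in the molecules; no member has more than 9 non-hydrogen atoms.

One molecule, `[H]/[N:6]=[CH:9]\O`, is formimidic acid: N6 is doubly bonded to C9 and carries one hydrogen of its own, and C9 carries a hydroxyl group and one hydrogen. The other, `O=[CH2:1]`, is formaldehyde: C1 is doubly bonded to an oxygen and carries H1 and one further hydrogen. Formimidic acid has three non-hydrogen atoms and formaldehyde has two, and neither molecule carries a charge. The carbon that gives up a hydrogen is the carbon that takes on the nitrogen, and the hydrogen it gives up ends on the carbon of the imine unit, where C9-N6 drops to a single bond in the same step. At the saddle point the reacting atoms C9, N6, C1 and H1 form a ring of four atoms. The product, `O=[CH:1][NH:6][CH2:9]O`, is a formamide whose nitrogen carries a hydroxymethyl group, and its five non-hydrogen atoms now form one open chain. N6 bears one hydrogen, C1 and C9; C1 bears its oxygen, one hydrogen and N6; C9 bears the hydroxyl group, two hydrogens, the former H1 among them, and N6.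

The two barriers are taken from the separated molecules; one level serves throughout, B3LYP-D3(BJ)/def2-SVP, for geometries and harmonic frequencies too; free energies are for ideal gases at 1 atm each, 298.15 K; in this class two molecules meet at the saddle point. Zero-point energy, thermal enthalpy and entropy all change on the way up; the first two changes, and minus the temperature times the third, make the electronic barrier a free energy of activation. This step has an electronic barrier of 41.6 kcal/mol; in free energy it stands at 52.8 kcal/mol: a correction of +11.2 kcal/mol. By itself the entropy term is +12.0 kcal/mol: two molecules that moved freely are one unit at the saddle point, and that motion is now vibration. 31 steps of the class are counted: their median correction is +11.3 kcal/mol, and four of five run from +10.3 kcal/mol to +13.1 kcal/mol; this step's correction lies inside that range. The rule to carry over: electronic barrier plus 11.3 kcal/mol gives the barrier in free energy, within 1.8 kcal/mol for at least four in five counted steps. This step's own sum, 52.9 kcal/mol, misses the computed 52.8 kcal/mol by 0.1 kcal/mol: inside the margin.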